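A: On seeing the structures the forecaster thought of a four-centre exchange. The reactant is `C[C:7]1([CH:9]=O)C[CH:6]1[CH:8]=O`, a three-membered ring with formyl groups on the neighbouring ring carbons C6 and C7, and C7 carries a methyl group as well.

B: Read the changes off for me.

A: C7-C9 breaks and C6-C8 breaks. C9-C8 forms and joins the formyl carbons into `O=CC=O`. The ring is left as `C[C:7]1=[CH:6]C1`, in which C7-C6 rises to a double bond. The whole event is `C[C:7]1([CH:9]=O)C[CH:6]1[CH:8]=O>>C[C:7]1=[CH:6]C1.O=[CH:8][CH:9]=O`.

B: What did the forecaster make of the electron count?

A: The forecaster reasoned that two sigma bonds would be traded for one sigma bond and one pi bond within the small ring. It reasoned that the carbonyl groups could give no orbital help, since their pi systems would leave with the departing atoms. The forecaster concluded that a suprafacial four-centre geometry should be disfavoured.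

B: And the energy side of its argument?

A: The forecaster judged that the step should cost energy, since a double bond inside a three-membered ring would be expensive. It thought that the dialdehyde fragment would bring no special stabilisation. The forecaster argued that radical character on C8 and C9 could be eased somewhat by the formyl groups. A costly and disfavoured step should, in the forecaster's view, place its saddle point late. The barrier was expected to be high.

B: What geometry went with that?

A: The forecaster pictured a product-like arrangement with the glyoxal unit almost assembled. C6-C8 was expected to be stretched a long way. C9-C8 was expected to be partly closed but still longer than a normal bond.

B: Then to the calculation. Start with the geometry of the reacting atoms.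

A: At the saddle point C6, C7, C8 and C9 form a ring of four atoms. The new bond comes first in my account, and the optimised structure has C9-C8 measuring 1.73 Å at the transition state, against C9-C8 measuring 1.52 Å at the product end of the path.

B: How does that sit against the forecast distance?

A: The blind forecast of 2.00 Å for C9-C8 at the transition state came out 0.27 Å too long.

B: Now the breaking bond at C6.

A: It starts with C6-C8 measuring 1.49 Å at the reactant end of the path, and at the saddle point the calculation finds C6-C8 measuring 1.63 Å at the transition state. For this distance, the forecast of 2.30 Å for C6-C8 came out 0.67 Å too long.

B: What about the other formyl group?

A: There the structure shows C7-C9 measuring 1.50 Å at the reactant end of the path and C7-C9 measuring 2.34 Å at the transition state.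

B: Lengths are one measure. How far have the bonds come in bond order?

A: A word on definitions: charges are IAO charges and bond orders are Wiberg bond orders in the IAO basis. By that measure C7-C9 has made 87% of its change in bond order at the transition state, and C9-C8 has made 69% of its change in bond order.

B: And C6-C8?

A: C6-C8 has made 30% of its change in bond order. As for the sequence, along the path C6-C8 lags behind C7-C9, and along the path C9-C8 changes before C6-C8.

B: Does that split the event into parts?

A: Along the path the bonds change in one stage, with a synchronicity of 0.74 at the transition state.

B: Where on the path does the saddle point stand overall?

A: On average the three forming and breaking bonds stand at 62% of their change in bond order at the transition state. On its position, the blind forecast that the transition state would be late holds: the saddle point is late.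

B: That leaves the energies. Which convention applies?

A: Throughout, energies are given in electronic energy at B3LYP-D3(BJ)/def2-SVP in the gas phase, unless something else is named, and a barrier is counted from the minimum at the reactant end of the path. The two ends of the path are separated by a reaction energy in electronic energy between the minima at the two ends of the path at B3LYP-D3(BJ)/def2-SVP in the gas phase that comes to 54.4 kcal/mol.

B: And how high is the climb?

A: The computed profile has a barrier in electronic energy above the minimum at the reactant end of the path at B3LYP-D3(BJ)/def2-SVP in the gas phase that comes to 93.3 kcal/mol.

B: Set against the forecast?

A: The blind forecast of 70.0 kcal/mol for the barrier in electronic energy above the minimum at the reactant end of the path at B3LYP-D3(BJ)/def2-SVP in the gas phase came out 23.3 kcal/mol too low.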